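Look first at what is drawn: `C[c:6]1c(=O)o[cH:5][cH:4][cH:3]1.CO[C:1]#[CH:8]>>CO[C:1]1=[CH:8][C@@:6]2(C)C(=O)O[C@@H:5]1[CH:4]=[CH:3]2`. C6 carries a methyl group and stands next to the carbonyl carbon of the ring, while C5 bears a hydrogen and is bonded to the ring oxygen. On the other partner, C1 carries the methoxy group and C8 carries a hydrogen.

As drawn, from left to right, this step is a Diels-Alder reaction of a 2-pyrone with an alkyne. What changes? C6-C8 and C5-C1 are the two new bonds. C3-C4 rises to a double bond, C6-C3 and C4-C5 drop to single bonds, and C8-C1 goes from a triple to a double bond.

How hard should this be? The forecaster reasoned that the lactone carbonyl would withdraw density from the diene and that the methoxy group would push density onto C8. That pairing should lower the barrier. It thought the delocalisation of the ring would have to be paid for. The forecaster argued that pyramidalising C5 and C6 would add to the cost, and that the methyl group on C6 would add some too. The forecaster judged that joining C1 to C5 would be a poor charge match. It expected the reaction to release energy as two sigma bonds replace two pi bonds. The forecaster reasoned that the lost delocalisation and the new bicyclic bridge would pay part of that back.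

So how high is the climb? The level is ωB97M-V/def2-TZVP//B3LYP-D3(BJ)/def2-SVP in the gas phase and the energies are given in electronic energy, unless something else is named; a barrier is counted from the separated molecules. The saddle point has a barrier in electronic energy above the separated molecules at ωB97M-V/def2-TZVP//B3LYP-D3(BJ)/def2-SVP in the gas phase that comes to 21.4 kcal/mol. On the height of the climb, the blind forecast of 27.0 kcal/mol for the barrier in electronic energy above the separated molecules at ωB97M-V/def2-TZVP//B3LYP-D3(BJ)/def2-SVP in the gas phase was 5.6 kcal/mol too high.

But is that the only way to quote it? Zero-point energy is the vibrational energy that a molecule keeps even at absolute zero. With that term you reach a barrier in electronic energy with zero-point energy above the separated molecules at ωB97M-V/def2-TZVP//B3LYP-D3(BJ)/def2-SVP in the gas phase that comes to 22.1 kcal/mol. Free energy brings a barrier in free energy (low modes after Grimme, 1 atm) above the separated molecules at ωB97M-V/def2-TZVP//B3LYP-D3(BJ)/def2-SVP in the gas phase that comes to 35.2 kcal/mol. Change the standard state and you have a barrier in free energy (low modes after Grimme, 1 M) above the separated molecules at ωB97M-V/def2-TZVP//B3LYP-D3(BJ)/def2-SVP in the gas phase that comes to 33.3 kcal/mol.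

Now keep the geometries and change the method. The barrier in electronic energy above the separated molecules in the gas phase, always with the saddle point and the minima on both sides as optimised at B3LYP-D3(BJ)/def2-SVP, comes to 17.9 kcal/mol at B3LYP-D3(BJ)/def2-SVP, 19.0 kcal/mol at M06-2X/6-31G(d), 22.2 kcal/mol at M06-2X/def2-TZVP, 21.6 kcal/mol at ωB97X-D/def2-SVP and 21.4 kcal/mol at ωB97M-V/def2-TZVP.

And a continuum around the molecules? Going from the gas phase to a conductor-like polarizable continuum model of acetonitrile at B3LYP-D3(BJ)/def2-SVP, in electronic energy, raises the barrier, counted from the separated molecules, by 1.5 kcal/mol.

Where does the step lead? The path ends with a -42.3 kcal/mol reaction energy in electronic energy between the minima at the two ends of the path at ωB97M-V/def2-TZVP//B3LYP-D3(BJ)/def2-SVP in the gas phase. The two sides show a -48.3 kcal/mol reaction energy in electronic energy between the separate, relaxed molecules of the two sides at ωB97M-V/def2-TZVP//B3LYP-D3(BJ)/def2-SVP in the gas phase. The blind forecast of -29.0 kcal/mol for the reaction energy in electronic energy between the separate, relaxed molecules of the two sides at ωB97M-V/def2-TZVP//B3LYP-D3(BJ)/def2-SVP in the gas phase was 19.3 kcal/mol too high.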